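In the step `COC(OC)[C@H:9]([CH:8]=[CH2:7])[N+:3](C)(C)[O-:6]>>COC(OC)/[CH:9]=[CH:8]\[CH2:7][O:6][N:3](C)C`, C9 carries a dimethoxymethyl group, one hydrogen and N3, and it stands next to C8, the inner carbon of a vinyl group whose methylene end is C7. N3 bears two methyl groups and O6, with a formal positive charge on N3 and a formal negative charge on O6. Neither molecule contains a ring as drawn. The two methoxy groups sit on the carbon next to C9, and no drawn bond of theirs changes.

Across the arrow, C7-O6 forms and C9-N3 breaks. C8-C9 rises to a double bond, and C7-C8 drops to a single bond. In the product, C7 carries O6, O6 remains bonded to N3, N3 keeps its two methyl groups, and both formal charges are gone.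

As drawn, from left to right, this step is a [2,3]-Meisenheimer rearrangement of an allylic amine oxide.

The saddle point and the minima on both sides were optimised at B3LYP-D3(BJ)/def2-SVP in gas phase, and each other level here is a single point on those structures. How high does the saddle point lie above the reactant, what energy separates reactant from product, and how far do these two numbers differ from level to level?

Here the level is B3LYP-D3(BJ)/def2-SVP in the gas phase, energies are told in electronic energy and a barrier is measured from the reactant at its lowest located minimum, save where something else is named. The calculation finds a barrier that comes to 15.8 kcal/mol above the reactant at its lowest located minimum, in electronic energy at B3LYP-D3(BJ)/def2-SVP in the gas phase. For the step as a whole there is a reaction energy that comes to -16.1 kcal/mol between the reactant and the product, each at its lowest located minimum, in electronic energy at B3LYP-D3(BJ)/def2-SVP in the gas phase.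

Now the functional stays and the basis set changes. What becomes of the two numbers? The calculation now returns a barrier that comes to 17.8 kcal/mol above the reactant at its lowest located minimum, in electronic energy at B3LYP-D3(BJ)/def2-TZVP//B3LYP-D3(BJ)/def2-SVP in the gas phase. With B3LYP-D3(BJ)/def2-SVP as the reference, B3LYP-D3(BJ)/def2-TZVP//B3LYP-D3(BJ)/def2-SVP gives a barrier, counted from the reactant at its lowest located minimum, that is 2.0 kcal/mol higher, in electronic energy in the gas phase. The step as a whole carries a reaction energy that comes to -12.5 kcal/mol between the reactant and the product, each at its lowest located minimum, in electronic energy at B3LYP-D3(BJ)/def2-TZVP//B3LYP-D3(BJ)/def2-SVP in the gas phase.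

The remaining level keeps that basis set and takes another functional. How far does the barrier differ there? Here the result is a barrier that comes to 24.9 kcal/mol above the reactant at its lowest located minimum, in electronic energy at ωB97X-D/def2-TZVP//B3LYP-D3(BJ)/def2-SVP in the gas phase. With B3LYP-D3(BJ)/def2-SVP as the reference, ωB97X-D/def2-TZVP//B3LYP-D3(BJ)/def2-SVP gives a barrier, counted from the reactant at its lowest located minimum, that is 9.1 kcal/mol higher, in electronic energy in the gas phase. For the step as a whole, this last single point yields a reaction energy that comes to -13.0 kcal/mol between the reactant and the product, each at its lowest located minimum, in electronic energy at ωB97X-D/def2-TZVP//B3LYP-D3(BJ)/def2-SVP in the gas phase.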